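`[CH:3]#[N+:2][NH-:6].C[C:1](C=O)=[CH2:5]`

Let us take this cycloaddition slowly, starting from what has to happen to the bonds. C3-C1 forms and N6-C5 forms; these are the two new bonds. Inside the partners, C3-N2 drops to a double bond and C1-C5 drops to a single bond, as you can read off the drawings. Here is the whole change with its labels: `[CH:3]#[N+:2][NH-:6].C[C:1](C=O)=[CH2:5]>>C[C@:1]1(C=O)[CH:3]=[N:2][NH:6][CH2:5]1`.

Look at the two molecules. The three-atom partner is `[CH:3]#[N+:2][NH-:6]`: C3 carries one hydrogen and is drawn with a triple bond to N2, N2 carries the formal positive charge, and N6, with its one hydrogen, carries the formal negative charge. The other partner is `C[C:1](C=O)=[CH2:5]`. Its C1 bears a methyl group and an aldehyde group, and C5 is the methylene end of the alkene. What comes out? A ring of five atoms, `C[C@:1]1(C=O)[CH:3]=[N:2][NH:6][CH2:5]1`, in which C1 is bonded to four carbon atoms and is a stereocentre, and C5 sits next to N6.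

In the transition state the reacting atoms C3, N2, N6, C5 and C1 form a ring of five atoms, and the calculation has the aldehyde's carbonyl group s-trans to the reacting C1-C5 double bond.

Now the questions. How high is the climb? Where on the path does the transition state lie? Does the path run through in one go, or does it pause? And how do the two new bonds stand against each other on the way?

You need two conventions for what comes next. On the energies: what follows is electronic energy at B3LYP-D3(BJ)/def2-SVP in the gas phase wherever nothing else is named, with each barrier counted from the complex of the two partners. On the bonds: the bond orders are of Wiberg's kind, in the IAO basis.

Start on the reactant side and keep your eyes on the two gaps, from C3 to C1 and from N6 to C5. 26% into the stretch of the path in which the bonds change, the electronic energy at B3LYP-D3(BJ)/def2-SVP in the gas phase stands at 8.0 kcal/mol above the complex of the two partners; C3-C1 is 2.52 Å long (bond order 0.11), N6-C5 is 2.39 Å long (0.18).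

Where is the top? According to the calculation, the transition state lies at 38% of the stretch of the path in which the bonds change. And how does that read in terms of the bonds? Judged by how far the bond changes have come, the transition state is early. The height of the saddle point comes out as a barrier of 9.2 kcal/mol in electronic energy above the complex of the two partners at B3LYP-D3(BJ)/def2-SVP in the gas phase. On the same geometry, the second level finds a barrier of 10.1 kcal/mol in electronic energy above the complex of the two partners at ωB97M-V/def2-TZVP//B3LYP-D3(BJ)/def2-SVP in the gas phase.

Does the path pause anywhere? In the computed profile, the path runs in one stage.

What of the two new bonds, each taken by itself? For the carbon-carbon bond, C3-C1 reaches half of its change at 59% of the stretch of the path in which the bonds change. For the nitrogen-carbon bond, N6-C5 reaches half of its change at 53% of that stretch.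

Now go to the product end of the stretch and look once again at the same two distances, at their bond orders and at the energy. 99% into the stretch of the path in which the bonds change, the electronic energy at B3LYP-D3(BJ)/def2-SVP in the gas phase stands at 42.5 kcal/mol below the complex of the two partners; C3-C1 is 1.66 Å long (bond order 0.88), N6-C5 is 1.56 Å long (0.94).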